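`[H]/N=[C:8](/N)[CH:6](C)/[C:4](N)=[N:1]/[H]>>[H]/N=[C:8](/N)[NH:1]/[C:4](N)=[CH:6]\C`

As drawn, the reactant is a methyl-bearing carbon that carries two amidine groups, each made of an amino group and an imine nitrogen with its hydrogen. In the product one amidine carbon sits on nitrogen and a carbon-carbon double bond has appeared beside the methyl group. The bond N1-C8 forms and the bond C8-C6 breaks. The reacting atoms make a ring of four atoms at the transition state.

Bond by bond, the Wiberg order (IAO basis, at B3LYP-D3(BJ)/def2-SVP) at the reactant end of the path, then at the transition state, then at the product end: N1-C8 0.02, 0.71, 1.08; C8-C6 0.95, 0.47, 0.01; C4-C6 0.95, 1.07, 1.71; N1-C4 1.78, 1.48, 1.05.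

Over the bonds that form or break (N1-C8 and C8-C6), and not over those that only change their order, the synchronicity at the transition state comes to 0.88; at 1 all of them would have gone through the same share of their change in bond order.

Atom by atom, the IAO charge, at B3LYP-D3(BJ)/def2-SVP, in e at the reactant end of the path, the transition state, the product end: C8 0.26, 0.33, 0.35; C6 -0.15, -0.32, -0.25; C4 0.27, 0.31, 0.19; N1 -0.53, -0.33, -0.35.

C6 is the central carbon of the drawing, with the methyl group, one hydrogen and both amidine carbons on it, and it is the atom that C8 leaves. In the calculation, the largest shift toward negative charge among the labelled atoms on the way to the transition state is C6's: 0.17 e.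

N1 is the imine nitrogen of the amidine group that stays on C6; it keeps its hydrogen and becomes the link between the two amino-bearing carbons. By the computed charges, among the labelled atoms N1 has become more positive by 0.20 e on the way to the transition state, more than any other.

Added up over the changing bonds that end at one atom, the Wiberg orders at the reactant end of the path, at the transition state and at the product end come to: C6 (C8-C6 and C4-C6): 1.90, 1.54, 1.72, lowest at the transition state; N1 (N1-C8 and N1-C4): 1.80, 2.19, 2.13, at the transition state neither lowest nor highest by as much as 0.10.

For the passage of the amidine carbon C8 from carbon to nitrogen through the ring of four atoms, the calculation finds a barrier in electronic energy above the minimum at the reactant end of the path at ωB97M-V/def2-TZVP//B3LYP-D3(BJ)/def2-SVP in the gas phase that comes to 70.7 kcal/mol.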